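Step notes, straight from the drawing: `COC[NH2+:1][BH3-:3].C[C:8](C)=[N:7]CC#N>>COC[NH:1][BH2:3].C[CH:8](C)[NH:7]CC#N`. The left side holds two molecules. In `COC[NH2+:1][BH3-:3]`, N1 carries a methoxymethyl group, H1 and one further hydrogen, and it is bonded to B3, which carries H3 and two further hydrogens. N1 has a formal plus charge and B3 a formal minus charge. In `C[C:8](C)=[N:7]CC#N`, C8 bears two methyl groups and is double-bonded to N7, and N7 bears a cyanomethyl group. Neither C8 nor N7 carries a hydrogen as drawn. As drawn, from left to right, this step is a transfer of two hydrogens from an amine borane to an imine. At the boron end, B3-H3 breaks and H3-C8 forms, which puts a boron-bound hydrogen on the imine carbon. At the nitrogen end, H1-N1 breaks and H1-N7 forms, which puts a nitrogen-bound hydrogen on the imine nitrogen. C8-N7 drops to a single bond. New in the products: in `C[CH:8](C)[NH:7]CC#N`, C8 bears the former H3 beside its two methyl groups and N7 bears the former H1 beside its cyanomethyl group, and in `[BH2:3][NH:1]COC`, N1 and B3 carry no formal charge, with one hydrogen on N1 and two on B3. The two barriers told here count from the separated molecules; in this class two molecules meet at the saddle point; all at B3LYP-D3(BJ)/def2-SVP, geometries and harmonic frequencies too, as ideal gases at 298.15 K and 1 atm each. To reach a free energy of activation the electronic barrier is corrected for zero-point energy, for thermal enthalpy and, through minus the temperature times its change, for entropy. This step's correction, +12.9 kcal/mol, is the barrier in free energy, 17.3 kcal/mol, less the electronic barrier, 4.4 kcal/mol. Two molecules become one unit at the saddle point, so free motion turns into vibration: the entropy term alone comes to +15.0 kcal/mol. In the 122 steps counted for this class the median correction is +10.4 kcal/mol, four in five from +9.2 kcal/mol to +11.7 kcal/mol; this step's correction lies over that range. A margin of 1.3 kcal/mol around the electronic barrier plus 10.4 kcal/mol took in at least four in five of these steps: keep it for a further step. On this step the rule predicts 14.8 kcal/mol, the calculation finds 17.3 kcal/mol, 2.5 kcal/mol away, outside the margin. This step's electronic barrier is better taken from ωB97M-V/def2-TZVP, which on the same geometries gives 13.3 kcal/mol.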